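Take the structures as drawn, and ask which groups sit on or next to the reacting atoms: `Fc1ccc(/[CH:3]=[CH:4]/[CH2:9][N:5]=[N+:7]=[N-:6])cc1>>Fc1ccc([C@H:3]([N:6]=[N+:7]=[N-:5])[CH:4]=[CH2:9])cc1`. The step drawn here, read from left to right, is a [3,3]-sigmatropic shift of an allylic azide (Winstein rearrangement).

What do you see on the left? C3 is an alkene carbon: it carries one hydrogen and a para-fluorophenyl ring, and a double bond joins it to C4. C4 carries one hydrogen and a single bond to C9, a methylene carbon. C9 bears the azide group through N5. Now follow that azide along its chain. N5 is joined to the central atom N7, which carries the formal positive charge, and N7 is joined to the terminal atom N6, which carries the formal negative charge. And the fluorine? It stands para on the ring, on a carbon that is no reacting atom.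

Which bonds change? N6-C3 forms. N5-C9 breaks. C9-C4 rises to a double bond, and C4-C3 drops to a single bond. What about the azide chain itself? You will find N6-N7 and N7-N5 drawn as double bonds on both sides of the arrow, and the drawing gives you no change of bond there. What you can read off is where the formal negative charge stands on the right: on N5, which is now the terminal atom.

The product is new at both ends of the three-carbon unit. C3 now bears the azide group through N6, beside its aryl ring and its hydrogen, and it is a stereocentre. C9 is the methylene end of a vinyl group.

The geometries come from B3LYP-D3(BJ)/def2-SVP; the barriers, electronic energies in the gas phase, count from the reactant at its lowest located minimum. 27.9 kcal/mol at B3LYP/def2-SVP, 25.1 kcal/mol at B3LYP-D3(BJ)/def2-SVP: this step's barrier moves by -2.8 kcal/mol between the two. Eight of ten of the 46 steps of its class computed alike show a move between -2.9 kcal/mol and -2.3 kcal/mol, with a median of -2.7 kcal/mol: this step lies inside that span. In eight of ten or more of these steps the class's median, added to the barrier at B3LYP/def2-SVP, gave the barrier at B3LYP-D3(BJ)/def2-SVP to within 0.4 kcal/mol: on a next step of the class computed alike allow for that much. For this step the sum is 25.2 kcal/mol and the barrier at B3LYP-D3(BJ)/def2-SVP 25.1 kcal/mol: 0.1 kcal/mol apart, within the allowance; with nothing added the two barriers lie 2.8 kcal/mol apart; this step is one of the 46 steps counted.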